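On seeing the structures, the forecaster thought of a shift of the amidine carbon from nitrogen to carbon within one molecule. The reactant is `[H]/N=C(\N)NC(C)=C(C)C` and the product is `[H]/N=C(\N)C(C)(C)/C(C)=N/[H]`; with labels, the step is `[H]/N=[C:3](\N)[NH:5][C:4](C)=[C:7](C)C>>[H]/N=[C:3](\N)[C:7](C)(C)/[C:4](C)=[N:5]/[H]`. In the reactant C3 is bonded to N5, N5 to C4, and C4 to C7, which carries two methyl groups. In the product C3 sits on C7. Between the two pictures C3-C7 forms and N5-C3 breaks. The drawn double bond stands between C4 and C7 in the reactant and between N5 and C4 in the product. The four reacting atoms make a ring of four atoms at the saddle point.

The forecaster reasoned that a four-centre shift of a carbon group would lack the cyclic delocalisation that helps a six-centre rearrangement. It reasoned that this should put the barrier above that of such a rearrangement. The forecaster argued that the two nitrogen groups on C3 could give the migrating fragment a cation-like character. It pictured the enamine part as the anion-like counterpart, so that a polar description would stabilise the transition state. The forecaster thought that the methyl groups on C7 would make that carbon a stronger nucleophile. The barrier it guessed was a balance of these points. For the geometry, the forecaster expected both partial bonds of the ring to be long. It expected the forming carbon-carbon contact to be the longer of the two, because it thought that this bond would form later than the nitrogen-carbon bond lets go. The forecaster judged the step to be about thermoneutral, so the transition state should sit near the middle.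

Geometry is taken up at the saddle point, where the calculation gives 1.96 Å for C3-C7 and 1.55 Å for N5-C3 at the transition state. For what follows, charges are IAO charges and bond orders are Wiberg bond orders in the IAO basis, at B3LYP-D3(BJ)/def2-SVP on the data set's geometries. The calculation assigns a bond order of 0.49 for C3-C7 at the transition state and a bond order of 0.77 for N5-C3. The two flanking bonds of the ring show a bond order of 1.63 for N5-C4 and a bond order of 1.09 for C4-C7. On how far each has come: C3-C7 stands at 52% of its change in bond order, and N5-C3 stands at 28% of its change in bond order. By this measure, the guess that C3-C7 would form later than N5-C3 lets go does not hold. On the pair as a whole: the two forming and breaking bonds have made 40% of their change in bond order on average. The charges the calculation gives are 0.32 e on C3, -0.21 e on N5 and -0.12 e on C7.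

The energies need a convention: barriers are counted from the reactant as the data set optimised it on its own; unless something else is named they are given in electronic energy, in the gas phase, at B3LYP-D3/TZVP. The energies are the RGD1 data set's own, at B3LYP-D3/TZVP; the set assigned the saddle point to this reaction with a trained classifier and reports no path followed from it at a DFT level; bond orders and charges are ours, at B3LYP-D3(BJ)/def2-SVP on the data set's geometries. The calculation gives a barrier in electronic energy at B3LYP-D3/TZVP in the gas phase (above the reactant as the data set optimised it on its own) that comes to 63.7 kcal/mol. Between the two sides it gives a reaction energy in electronic energy at B3LYP-D3/TZVP in the gas phase (between the molecules of the two sides, each as the data set optimised it on its own) that comes to -0.7 kcal/mol. For the back reaction it gives a reverse barrier of 64.4 kcal/mol in electronic energy at B3LYP-D3/TZVP in the gas phase (above the product as the data set optimised it on its own).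

The verdicts can now be set item by item. On the barrier: the blind forecast of 42.0 kcal/mol for the barrier in electronic energy at B3LYP-D3/TZVP in the gas phase (above the reactant as the data set optimised it on its own) was 21.7 kcal/mol too low. On the forming bond: the blind forecast of 2.25 Å for C3-C7 at the transition state was 0.29 Å too long. On the breaking bond: the forecast of 2.00 Å for N5-C3 was 0.45 Å too long. On the position of the saddle point: the blind forecast that the transition state would be central holds: this is a central transition state.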